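We have two molecules on the board, and we begin with what sits where: `CC/[CH:6]=[N+:5](/C)[CH2-:7].CO[C:9](C)=[CH2:8]>>CC[C@H:6]1[N:5](C)[CH2:7][C@:9](C)(OC)[CH2:8]1`. C6 carries an ethyl group and a hydrogen. N5 carries a methyl group and the formal positive charge, and C7 is a bare methylene end with the formal negative charge. On the alkene, C9 carries a methyl group and a methoxy group, and C8 is a bare methylene end.

The step drawn here, read from left to right, is a 1,3-dipolar cycloaddition of an azomethine ylide to an alkene.

Two bonds form, C6-C8 and C7-C9, and a ring of five atoms closes through C6, N5, C7, C9 and C8. C6-N5 drops to a single bond, and C8-C9 drops to a single bond.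

How high should the climb be from here? The forecaster reasoned that the ylide was a nucleophilic dipole. It reasoned that the methoxy group made the alkene electron-rich as well. It expected a poorer orbital match than an acceptor-bearing alkene would give, and it expected the reactivity of the ylide to keep the barrier in check. And the energy of the whole step? The forecaster reasoned that pi bonds would be traded for new single bonds and that the charge separation of the ylide would be quenched. It expected a strongly negative reaction energy, and it expected the substitution around C9 and C6 to take back some of that gain.

Let's put numbers on this. The level is ωB97M-V/def2-TZVP//B3LYP-D3(BJ)/def2-SVP in the gas phase, the energies are given in electronic energy and a barrier is counted from the separated molecules, unless something else is named. For this saddle point the calculation gives a 9.4 kcal/mol barrier above the separated molecules, in electronic energy at ωB97M-V/def2-TZVP//B3LYP-D3(BJ)/def2-SVP in the gas phase. The blind forecast of 14.0 kcal/mol for the barrier in electronic energy above the separated molecules at ωB97M-V/def2-TZVP//B3LYP-D3(BJ)/def2-SVP in the gas phase was 4.6 kcal/mol too high.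

Now we walk through the kinds of energy, starting from that bare figure. Zero-point energy brings us to an 11.0 kcal/mol barrier above the separated molecules, in electronic energy with zero-point energy at ωB97M-V/def2-TZVP//B3LYP-D3(BJ)/def2-SVP in the gas phase. Enthalpy gives us a 10.3 kcal/mol barrier above the separated molecules, in enthalpy at ωB97M-V/def2-TZVP//B3LYP-D3(BJ)/def2-SVP in the gas phase.

The free energy of activation is the gap in free energy between the saddle point and the starting molecules, the quantity that enters the rate of the step.

Here we have a 24.2 kcal/mol barrier above the separated molecules, in free energy (harmonic, 1 atm) at ωB97M-V/def2-TZVP//B3LYP-D3(BJ)/def2-SVP in the gas phase. The treatment of the low modes gives us a 24.6 kcal/mol barrier above the separated molecules, in free energy (low modes after Grimme, 1 atm) at ωB97M-V/def2-TZVP//B3LYP-D3(BJ)/def2-SVP in the gas phase. We turn to the standard state and find a 22.3 kcal/mol barrier above the separated molecules, in free energy (harmonic, 1 M) at ωB97M-V/def2-TZVP//B3LYP-D3(BJ)/def2-SVP in the gas phase. With both changes in place we arrive at a 22.7 kcal/mol barrier above the separated molecules, in free energy (low modes after Grimme, 1 M) at ωB97M-V/def2-TZVP//B3LYP-D3(BJ)/def2-SVP in the gas phase.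

Next we keep the geometries and swap the method. One set of structures, the saddle point and the minima on both sides as optimised at B3LYP-D3(BJ)/def2-SVP, gives a barrier in electronic energy above the separated molecules in the gas phase of 5.4 kcal/mol at B3LYP-D3(BJ)/def2-SVP, 9.8 kcal/mol at B3LYP-D3(BJ)/def2-TZVP, 9.7 kcal/mol at M06-2X/def2-TZVP, 9.2 kcal/mol at ωB97X-D/6-311+G(d,p) and 9.4 kcal/mol at ωB97M-V/def2-TZVP. We take the shifts one at a time. First, set against B3LYP-D3(BJ)/def2-SVP, B3LYP-D3(BJ)/def2-TZVP//B3LYP-D3(BJ)/def2-SVP raises the barrier, counted from the separated molecules, by 4.4 kcal/mol; both barriers are in electronic energy in the gas phase. Next, set against B3LYP-D3(BJ)/def2-SVP, M06-2X/def2-TZVP//B3LYP-D3(BJ)/def2-SVP raises the barrier, counted from the separated molecules, by 4.3 kcal/mol; both barriers are in electronic energy in the gas phase. Finally, set against B3LYP-D3(BJ)/def2-SVP, ωB97X-D/6-311+G(d,p)//B3LYP-D3(BJ)/def2-SVP raises the barrier, counted from the separated molecules, by 3.8 kcal/mol; both barriers are in electronic energy in the gas phase.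

Where does the step lead? The path ends with a reaction energy of -63.0 kcal/mol between the minima at the two ends of the path, in electronic energy at ωB97M-V/def2-TZVP//B3LYP-D3(BJ)/def2-SVP in the gas phase. The calculation also has a reaction energy of -55.9 kcal/mol between the minima at the two ends of the path, in electronic energy at B3LYP-D3(BJ)/def2-SVP in the gas phase. We also note a reaction energy of -66.0 kcal/mol between the separate, relaxed molecules of the two sides, in electronic energy at ωB97M-V/def2-TZVP//B3LYP-D3(BJ)/def2-SVP in the gas phase. The blind forecast of -52.0 kcal/mol for the reaction energy in electronic energy between the separate, relaxed molecules of the two sides at ωB97M-V/def2-TZVP//B3LYP-D3(BJ)/def2-SVP in the gas phase was 14.0 kcal/mol too high.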